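Which bonds have to change in `NC(=O)[C:6](/[CH:3]=[CH:7]\[CH:2]=[CH2:8])=[O:5]>>NC(=O)[C:6]1=[CH:3][CH:7]=[CH:2][CH2:8][O:5]1`, and how high is the barrier of this step?

Start with the bond to be made: C8-O5, between the methylene end of the chain and the ketone oxygen. The five bonds that link those two atoms along the chain, C6-O5, C3-C6, C7-C3, C2-C7 and C8-C2, change their order.

As drawn, from left to right, this step is a 6 pi electrocyclic ring closure.

Look at the reactant as an open chain. At one end stands C8, a methylene carbon doubly bonded to C2. C2 is joined by a single bond to C7, and C7 is doubly bonded to C3; that double bond is drawn cis, with C2 and C6 on the same side. C3 is joined by a single bond to C6, the ketone carbon, and O5 is its carbonyl oxygen. Counted along the chain, the atoms run O5, C6, C3, C7, C2, C8, so the two atoms at the ends of this path are the ones that join. C2, C7 and C3 each bear one hydrogen, and C8 bears two. Beyond O5 and C3, C6 bears the primary amide group, attached through its carbonyl carbon, and the bonds of that group stay as drawn on both sides.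

Three double bonds take part: C8-C2, C7-C3 and C6-O5. Each drops to a single bond. C2-C7 and C3-C6 each rise to a double bond.

The product is a six-membered ring of five carbons and one oxygen, closed by the new C8-O5 bond: O5 now bears C6 and C8, C8 is a ring methylene, and C6 bears the amide group and a double bond to C3.

Electronic energies in the gas phase, barriers from the reactant at its lowest located minimum; both levels on geometries from B3LYP-D3(BJ)/def2-SVP.

This step's barrier reads 21.0 kcal/mol at B3LYP-D3(BJ)/def2-SVP and 21.2 kcal/mol at B3LYP-D3(BJ)/def2-TZVP, a move by +0.2 kcal/mol.

The 171 steps of its class computed alike show +0.6 kcal/mol in the median for that change, eight of ten between +0.1 kcal/mol and +1.0 kcal/mol: this step lies inside that span.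

For a next step of this class computed alike: add the class's median to the barrier at B3LYP-D3(BJ)/def2-SVP and allow for 0.5 kcal/mol: so near the sum came to the barrier at B3LYP-D3(BJ)/def2-TZVP in eight of ten or more of these steps.

Held against this step: the sum, 21.6 kcal/mol, lies 0.4 kcal/mol from the barrier at B3LYP-D3(BJ)/def2-TZVP, 21.2 kcal/mol: inside the allowance.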